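Let us write the step on the board: `C(O)[C@H:7]([C@@H:4]1C/C1=C\n1c2ncnc(N)c2nc1)[O:5][C:2](C)=[O:3]>>[OH:3][C:2](=[O:5])C.Nc1c2ncn(c2ncn1)/C=C1\C\[C:4]1=[CH:7]\CO`. The forecaster thought of O3 reaching over to take H4 from C4 in one concerted event. It expected a new double bond to grow between C4 and C7 in that event. It reasoned that cleavage of O5-C7 should outpace the transfer of H4. That would leave cationic character on C7 and anionic character on the acetate. The developing charge should make O3 basic enough to pull the proton.

Let us follow its argument on the barrier. The ring beside C7 could help somewhat by donating into that cation. The hydroxymethyl group on C7 should offset part of that help by withdrawing electron density. The forecaster judged that the larger penalty should lie at C4. It reasoned that the C4-H4 bond should be strong and rich in s character on a ring carbon. Making C4 trigonal would also place a second exocyclic double bond on the ring at considerable cost. So the forecaster concluded that the penalties at C4 should outweigh the help at C7 in the barrier.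

Now its lengths. The forecaster pictured an ion-pair-like transition state and expected a stretched O5-C7 to reflect it. It reasoned that the proton should be in flight between C4 and O3. It thought the strong C4-H4 bond should give up its proton only with substantial participation of O3.

Before any number, we read the board ourselves. Read left to right, the step is a loss of acetic acid from an acetate. The reactant holds a ring of three carbons with one exocyclic double bond. O5 links C2 of the acetate to C7, and C7 also bears a hydroxymethyl group. C4 is the ring carbon joined to C7, and H4 stands on it. In the products O3-H4 forms, while O5-C7 and C4-H4 break. C7-C4 turns into a double bond, C2-O5 rises to a double bond, and C2-O3 becomes a single bond. The ring in the second product carries two exocyclic double bonds.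

We turn to the calculation. The origin of both geometries and energies is OrbMol v2, which is a neural network potential. The potential mimics ωB97M-V with def2-TZVPD. A small network taught on like steps at the potential's target DFT level corrected each electronic energy. Counting starts at the minimum on the reactant side, in gas-phase electronic energy.

The step faces a 53.7 kcal/mol barrier. The blind guess of 54.0 kcal/mol for the barrier turned out 0.3 kcal/mol too high. The step as a whole carries a 12.0 kcal/mol reaction energy between the minima at either end, where the products remain together as one complex. The path was traced from one initial conformer.

Now the saddle point, bond by bond. At C4 the reactant has C4-H4 of length 1.08 Å at the reactant end and the saddle point has C4-H4 at 1.29 Å in the transition state. At C7 the reactant has an O5-C7 distance of 1.45 Å at the start of the path and the saddle point has an O5-C7 distance of 2.11 Å at the saddle point. The guess of 2.20 Å for O5-C7 turned out 0.09 Å too long.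

The bond orders are Wiberg values, computed with GFN2-xTB. Around C2 the saddle point shows a C2-O3 bond order of 1.41 in the transition state and a C2-O5 bond order of 1.48. Across the new double bond it has a C7-C4 bond order of 1.35. The two breaking bonds stand at a C4-H4 bond order of 0.45 and an O5-C7 bond order of 0.24.

That brings us to the oxygen taking up H4. Here the saddle point shows an O3-H4 bond order of 0.35. The product has O3-H4 measuring 0.98 Å in the path's last minimum and the saddle point has O3-H4 at 1.32 Å at the saddle point. The forecast of 1.27 Å for O3-H4 came out 0.05 Å too short. Zero-point energy is not part of the electronic energies, while a hydrogen moves in this step. Not drawn is a hydrogen bond at all three points, from a hydroxyl hydrogen to O5.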